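How high is the barrier for `C/[N+:8]([O-:2])=[CH:9]/c1ccc(F)cc1.C[C:4]#[C:1]C(F)(F)F>>C[N:8]1[O:2][C:1](C(F)(F)F)=[C:4](C)[C@@H:9]1c1ccc(F)cc1`, and how much does that number depend on the level of theory?

Let us start with the bonds, since those define the step. Two new bonds form, C9-C4 and O2-C1. In the same step C9-N8 drops to a single bond and C4-C1 drops to a double bond. Now read the atoms off the drawing. C9 carries the fluorophenyl ring and C4 carries the methyl group, while C1 carries the trifluoromethyl group and O2 is bonded to N8. The product holds a ring of five atoms: N8, O2, C1, C4 and C9.

The step drawn here, read from left to right, is a 1,3-dipolar cycloaddition of a nitrone to an alkyne.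

At the saddle point the reacting atoms form a ring of five atoms. That saddle point and the minima on both sides were optimised at B3LYP-D3(BJ)/def2-SVP, and every other level here is a single point on those structures. The positions of the atoms stay as they are, and only the evaluation of the energy is new at each level.

That leaves three questions for you to keep in mind. How high is the saddle point at the level of its own geometry? What reaction energy goes with it? And what does each other level give for the same structures?

Energies are given in electronic energy at B3LYP-D3(BJ)/def2-SVP in the gas phase and a barrier is counted from the separated molecules, unless something else is named. For this step the calculation finds a barrier of 9.2 kcal/mol in electronic energy above the separated molecules at B3LYP-D3(BJ)/def2-SVP in the gas phase. Over the whole step there is a -43.5 kcal/mol reaction energy in electronic energy between the separate, relaxed molecules of the two sides at B3LYP-D3(BJ)/def2-SVP in the gas phase.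

Now keep the functional and take another basis set. This single point yields a barrier of 8.7 kcal/mol in electronic energy above the separated molecules at B3LYP-D3(BJ)/6-31G(d)//B3LYP-D3(BJ)/def2-SVP in the gas phase. With it comes a -44.8 kcal/mol reaction energy in electronic energy between the separate, relaxed molecules of the two sides at B3LYP-D3(BJ)/6-31G(d)//B3LYP-D3(BJ)/def2-SVP in the gas phase. In electronic energy in the gas phase, the change from B3LYP-D3(BJ)/def2-SVP to B3LYP-D3(BJ)/6-31G(d)//B3LYP-D3(BJ)/def2-SVP moves the barrier, counted from the separated molecules, by 0.5 kcal/mol: the two values count as about the same.

Next we turn to another functional, taken with two basis sets, one after the other. Whenever you quote a barrier for this saddle point, quote its level with it. The first of the two single points yields a barrier of 14.4 kcal/mol in electronic energy above the separated molecules at ωB97X-D/6-311+G(d,p)//B3LYP-D3(BJ)/def2-SVP in the gas phase. Beside it stands a -44.2 kcal/mol reaction energy in electronic energy between the separate, relaxed molecules of the two sides at ωB97X-D/6-311+G(d,p)//B3LYP-D3(BJ)/def2-SVP in the gas phase. In electronic energy in the gas phase, the change from B3LYP-D3(BJ)/def2-SVP to ωB97X-D/6-311+G(d,p)//B3LYP-D3(BJ)/def2-SVP raises the barrier, counted from the separated molecules, by 5.2 kcal/mol.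

The second basis set remains. On the same structures it yields a barrier of 16.7 kcal/mol in electronic energy above the separated molecules at ωB97X-D/def2-TZVP//B3LYP-D3(BJ)/def2-SVP in the gas phase. Beside it stands a -42.9 kcal/mol reaction energy in electronic energy between the separate, relaxed molecules of the two sides at ωB97X-D/def2-TZVP//B3LYP-D3(BJ)/def2-SVP in the gas phase. In electronic energy in the gas phase, the change from B3LYP-D3(BJ)/def2-SVP to ωB97X-D/def2-TZVP//B3LYP-D3(BJ)/def2-SVP raises the barrier, counted from the separated molecules, by 7.5 kcal/mol.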